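`[N-:6]=[N+:7]=[O:3].CCOC(=O)[C:2]1=[CH:4]CCCC1`

Bonds to make, O3-C4 and N6-C2, stand on the product side of this scheme: `[N-:6]=[N+:7]=[O:3].CCOC(=O)[C:2]1=[CH:4]CCCC1>>CCOC(=O)[C@:2]12CCCC[C@H:4]1[O:3][N:7]=[N:6]2`. As drawn, from left to right, this step is a 1,3-dipolar cycloaddition of nitrous oxide to an alkene.

On the left stand two molecules. One is nitrous oxide, an open chain of three atoms with N7 in the middle, drawn with a formal positive charge on N7 and a formal negative charge on N6. The other is an ethyl ester of a cyclohexene carboxylic acid: a six-membered carbon ring whose one double bond is C4-C2. C2 carries the ester group, and C4 carries one hydrogen. On the right stands a single fused bicyclic molecule with no formal charges. O3-C4 is new, joining the oxygen end of nitrous oxide to the ring carbon with the hydrogen. N6-C2 is new as well, joining the nitrogen end to the ring carbon with the ester. No drawn bond breaks outright. O3-N7 drops to a single bond, and C4-C2 drops to a single bond. The new five-membered ring holds C2, C4, O3, N7 and N6, and it shares C4-C2 with the six-membered ring. Its one double bond lies between the two nitrogens. The drawing fixes the configuration at C2 and C4.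

The two levels differ in how the energy is computed, not in the structures: the geometries are those of B3LYP-D3(BJ)/def2-SVP; the energies are electronic, in the gas phase; a reaction energy is the difference between the separate, relaxed molecules of the two sides. From B3LYP-D3(BJ)/def2-SVP to B3LYP-D3(BJ)/def2-TZVP this step's reaction energy goes from -2.5 kcal/mol to 1.6 kcal/mol: a shift of +4.1 kcal/mol; the reaction energy's sign turns between the two levels. Over 284 counted steps of this class, the median shift is +4.0 kcal/mol, with eight of ten between +3.4 kcal/mol and +4.7 kcal/mol; this step, one of those counted, lies inside that span. For a further step of this class, the class's rule gives that step's reaction energy at B3LYP-D3(BJ)/def2-TZVP as the one at B3LYP-D3(BJ)/def2-SVP plus 4.0 kcal/mol, with a margin of 0.7 kcal/mol, that span's farthest reach from its median; that margin is on the change of level alone. On this step: -2.5 kcal/mol plus 4.0 kcal/mol gives 1.5 kcal/mol, where B3LYP-D3(BJ)/def2-TZVP gives 1.6 kcal/mol, 0.1 kcal/mol away, inside the margin; taken over unchanged, the value at B3LYP-D3(BJ)/def2-SVP would lie 4.1 kcal/mol from the one at B3LYP-D3(BJ)/def2-TZVP. On the same geometries the more reliable ωB97M-V/def2-TZVP gives this step a reaction energy of -8.2 kcal/mol. In electronic energy the step is therefore downhill, not uphill.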